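`N#C/[CH:3]=[CH:1]/[CH2:6][O:5][CH:4]=[CH2:7]`

Six atoms make up the ring in which the bonds change: C7, C4, O5, C6, C1 and C3, taken in that order, with C3 standing across from nothing but its partner C7 at the open end of the chain. At the saddle point of this step the ring has a boat shape. The reactant is `N#C/[CH:3]=[CH:1]/[CH2:6][O:5][CH:4]=[CH2:7]`, an open-chain ether with O5 at its centre. On one side of O5 stands C4, which carries one hydrogen and is double-bonded to the terminal methylene carbon C7. On the other side stands the methylene carbon C6, attached to C1. C1 is double-bonded to C3, and C3 carries the cyano group. That group is the one substituent on the ring: its carbon and nitrogen lie outside the six atoms, and every other ring carbon bears hydrogen alone.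

In this single step, the new carbon-carbon bond C7-C3 forms between the two ends of the chain, and O5-C6 breaks. On the oxygen side, C4-O5 rises to a double bond and C7-C4 drops to a single bond. On the other side, C6-C1 rises to a double bond and C1-C3 drops to a single bond.

The product is `N#C[C@@H:3]([CH2:7][CH:4]=[O:5])[CH:1]=[CH2:6]`, an isomer of the reactant and again an open chain, with the atoms now strung in the sequence O5, C4, C7, C3, C1, C6. O5 is the oxygen of an aldehyde group, whose carbon is C4. C7 is a methylene link between that aldehyde carbon and C3. C1 and C6 make up a vinyl group on C3, with C6 as its methylene end. The cyano group stays on C3, which is now a saturated carbon bearing four different groups: hydrogen, the cyano group, the vinyl group and the aldehyde-bearing arm through C7. The product is drawn with one defined configuration at this carbon.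

A card of this reaction's class is counted over 54 reactions that we have computed ourselves, each with a path that joins its two ends; each is, as drawn, a Claisen-type [3,3]-sigmatropic rearrangement of an allyl vinyl or allyl aryl ether, sulfide or amine; all of them are computed here along the path that passes through a boat-shaped saddle point, start from a 6-substituted allyl vinyl ether, and vary in the (E) group on the end carbon of the allyl part. A barrier counts from the minimum at the reactant end of the path; all energies are electronic, at ωB97M-V/def2-TZVP//B3LYP-D3(BJ)/def2-SVP in the gas phase. The card's median barrier is 37.1 kcal/mol, and eight of ten of its barriers lie between 35.6 kcal/mol and 38.0 kcal/mol. With each member left out in turn, the median of the others misses its barrier by 0.7 kcal/mol on the mean and comes within two kcal/mol for 93% of them. Made without this reaction, the estimate is 37.1 kcal/mol. The calculation gives a barrier of 38.8 kcal/mol. Among the card's barriers this one lies over the upper end of the span that holds eight of ten. At 1.7 kcal/mol too low, the estimate's miss is larger than the card's mean error of 0.7 kcal/mol. At the saddle point, C7-C3: between 2.40 Å and 2.48 Å in eight of ten of the card's reactions, 2.45 Å by the card's estimate, 2.43 Å in the calculation; O5-C6: between 1.98 Å and 2.08 Å in eight of ten of the card's reactions, 2.03 Å by the card's estimate, 2.00 Å in the calculation. By how far its bonds have changed, this is a central transition state.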